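Start at the reactant end of the path, where no bond has started to change and every atom of the bicyclic lactone is still in its place. The reaction as drawn is `CC(=O)N[C@@]1(C)C[C@@H:6]2[CH:7]=[CH:8][C@H:9]1[C:1](=O)[O:3]2>>O=[C:1]=[O:3].CC(=O)N[C@@]1(C)C[CH:6]=[CH:7][CH:8]=[CH:9]1`. The step drawn here, read from left to right, is a retro-Diels-Alder loss of carbon dioxide from the bicyclic adduct of a 2-pyrone and an alkene.

Read the reactant atom by atom. C6 and C9 are the two bridgehead carbons, and three bridges of two atoms each run between them. One bridge is the alkene, C7 and C8, joined by a double bond. The second is the lactone link: C9 is bonded to the carbonyl carbon C1, C1 is bonded to the ring oxygen O3, and O3 is bonded to C6. The third bridge is saturated: a methylene carbon on C6 and a quaternary carbon on C9. Any two of the bridges make a six-membered ring with the bridgeheads.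

What stands on the reacting atoms? C6 carries one hydrogen, and its other neighbours are O3, C7 and the methylene carbon. C9 carries one hydrogen, and its other neighbours are C1, C8 and the quaternary carbon. C7 and C8 each carry one hydrogen. C1 carries the carbonyl oxygen and no hydrogen. The substituents of the molecule all stand on the quaternary carbon, which bears a methyl group and an acetamido group, attached through its nitrogen. That carbon is a direct neighbour of C9. The neighbour of C6 in the same bridge is the unsubstituted methylene carbon, so the two bridgeheads differ in their surroundings.

Now the changes as drawn. Two bonds break in this step: C9-C1 and C6-O3. These are the two bonds that tie the lactone link to the bridgeheads. C1 and O3 leave with the carbonyl oxygen as `O=[C:1]=[O:3]`, and O3-C1 rises to a double bond. What remains is the six-membered carbocycle `CC(=O)N[C@]1(C)[CH:9]=[CH:8][CH:7]=[CH:6]C1`, a cyclohexadiene. In that ring C9-C8 rises to a double bond, C7-C6 rises to a double bond, and C8-C7 drops to a single bond. The methyl and acetamido groups stay on the quaternary carbon, which is the one stereocentre left in the ring. C6 and C9 are stereocentres in the reactant and alkene carbons in the product.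

How far have the two breaking bonds come at the saddle point, and where does this step stand among its like?

Counted from the minimum at the reactant end of the path, the energies are electronic, at B3LYP-D3(BJ)/def2-SVP in the gas phase; how far a bond has come is measured by the share made of its change in Wiberg bond order from end to end of the path. The step has a barrier of 29.5 kcal/mol and a reaction energy of -7.5 kcal/mol. At the saddle point C9-C1 measures 1.76 Å (bond order 0.62) and C6-O3 measures 2.24 Å (bond order 0.24). On the mean the two breaking bonds have come 53% of their way at the saddle point; the 246 steps of its class computed alike show a median of 54%, eight of ten between 53% and 55%: this step lies at the lower edge of that span, within a point of its end. These steps split at their median reaction energy, -9.5 kcal/mol: the more downhill half has its saddle points at a median of 54%, the other half at 54%: within a point of each other: in this class the two halves do not part; this step is of the less downhill half. Over 167 classes computed alike the classes' saddle points lie at a median of 26% in the most downhill third of the classes, by their median reaction energies (-107.9 kcal/mol to -35.0 kcal/mol), of 39% in the middle third and of 51% in the third at the uphill end (-7.8 kcal/mol to +38.4 kcal/mol); this step's class, at -9.5 kcal/mol, stands in the middle third; for related steps textbooks know this direction, the more downhill the earlier the saddle point, as the Hammond postulate. Of every 100 steps of this step's class 0 have the bond in C9-C1's place further along at the saddle point, 100 the one in C6-O3's place, and in 0 the two are level or no call can be made; in this step C6-O3 is the further along. In this step's class the bonds have come within one point of the class's median in eight of ten or more of the steps: so much to allow for on a next step of the class. With the geometries unchanged, a better level, ωB97M-V/def2-TZVP, gives this step a barrier of 36.6 kcal/mol.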